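I begin with the bonds. The step is a cobalt hydride holding an alkene side-on, and the alkene's arm ends in an aryl ether carrying an amide to a ring with an epoxide: `[CoH:6]<-1(<-[C-]#[O+])(<-[C-:5]#[O+])(<-[P:3](C)(C)C)<-[CH2:2]=[CH:4]1COc1c(C(NC2=CC(=O)[C@H]3O[C@H]3[C@H]2O)=O)cccc1>>[Co:6]([C@@H:4]([CH3:2])COc1ccccc1C(NC1[C@H](O)[C@H]2[C@H](O2)C(C=1)=O)=O)(<-[P:3](C)(C)C)(<-[C-:5]#[O+])<-[C-]#[O+]`. C2-H6 forms, and Co6-H6 and Co6-C2 pass into an agostic contact. What happens here is a hydride shift from cobalt to the end carbon of a bound alkene. I look at the metal next. In the starting complex Co6 holds trimethylphosphine and two carbon monoxide ligands. The neural network potential OrbMol v2 produced both geometries and energies; OrbMol v2 approximates ωB97M-V/def2-TZVPD, and a small network taught at this level on similar steps corrected geometries and energies alike. Which spin state applies? The complex was taken as a singlet at all three points. Only this one step of the cycle was computed. No other reactive group of the molecule was tested.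

The forecaster saw the structures, the type of step, the method and a remark on the start, and no number. The forecaster took the start for a saturated metal hydride, and it reasoned that insertion left an electron-poor alkyl, helped only in part by a weak contact from a carbon-hydrogen bond, probably on the new methyl group. It judged that the alkene first had to turn until C2, C4, Co6 and H6 lay almost in one plane, at a cost in energy, because both carbon monoxide ligands drew back-donated density from the metal and favoured one alkene orientation, and it expected turning and migration to merge into one climb. The forecaster reasoned that H6, small and with a non-directional bonding orbital, migrated easily, and that the electron-rich phosphine beside it made the hydride more willing to move yet crowded the turning alkene. It added some strain for C4, which carried the long aryloxymethyl arm and had to end up on the metal as a secondary carbon, and it settled on a moderate barrier. It expected a slightly uphill step, since a metal-hydrogen bond and the held alkene were traded for a carbon-hydrogen bond and a metal-carbon bond, saturation at the metal was lost and a secondary alkyl bond to cobalt was weak, with the agostic contact softening the result. It placed the saddle point fairly late on the energy scale, yet judged that the cobalt-hydrogen bond stretched only modestly and that the hydrogen stayed closely tied to the metal.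

Counting starts at the starting minimum, in gas-phase electronic energy. I read a barrier of 15.7 kcal/mol. A single starting conformer lies behind the barrier. The guess of 14.0 kcal/mol for the barrier ended up 1.7 kcal/mol too low. The step ends 3.5 kcal/mol above its start. The guess for end minus start, 5.0 kcal/mol, turned out 1.5 kcal/mol too high. I also note a barrier that comes to 12.2 kcal/mol for the way back.

Now the moving hydrogen. C2-H6 is 1.63 Å at the saddle point and 1.16 Å in the product form. For C2-H6 at the saddle point the guess was 1.62 Å, 0.01 Å too short. Co6-H6 stands at 1.48 Å in the transition state, against 1.47 Å in the reactant form and 1.77 Å in the product form. On Co6-H6 in the transition structure the forecaster gave 1.55 Å, which is 0.07 Å too long. At the saddle point the angle Co6-H6-C2 comes to 83°.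

Then the alkene carbons. In the reactant form Co6-C2 is 2.03 Å, at the transition state 2.06 Å, in the product form 2.22 Å. Co6-C4 is 2.02 Å at the transition state and 1.95 Å in the product form. At the transition state C4-C2 measures 1.42 Å; it is 1.40 Å in the reactant form and 1.51 Å in the product form. What does the alkene do as a whole? At the start the alkene lies across the line from Co6 to H6, and at the saddle point it is still partly turned.

I finish at the metal. At the transition state Co6-C5 measures 1.78 Å; it is 1.80 Å in the reactant form and 1.76 Å in the product form. Where does the phosphine stand? On Co6, P3 starts beside H6, and at the end it still stands beside H6. At the end H6 and C2 are held by Co6 in an agostic contact that is not drawn.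

Two limits stay in my mind. Zero-point energy is missing from the electronic energies, while a hydrogen moves in this step. Forms with the ligands rearranged were not computed.

Which carbon ends on cobalt was set by the drawing and not found by the calculation.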